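What can be read off the two drawings before any number is asked for? The amino member is `[H]/[N:7]=[C:3](/N)[C:2](=C)[CH2:9]C` and the methyl member is `[H]/[N:7]=[C:3](/C)[C:2](=C)[CH2:9]C`. In both, C2 bears a methylene group and the ethyl carbon C9, and C3 sits between C2 and the imine nitrogen N7. In the products, `C=[C:2]=[C:3](N)[NH:7][CH2:9]C` and `C=[C:2]=[C:3](C)[NH:7][CH2:9]C`, the ethyl group stands on nitrogen. C9-N7 forms, C9-C2 breaks, C3-C2 rises to a double bond and C3-N7 drops to a single bond. The reacting atoms C9, C2, C3 and N7 form a ring of four atoms at the transition state. The one group that varies stands on C3, an atom that keeps all its neighbours and is bonded directly to both C2 and N7.

What would one make of that change from the structures alone? The forecaster reasoned that the lone pair of the amino group would be conjugated with the whole unsaturated unit. It reasoned that this would make N7 a better nucleophile toward the incoming carbon, and that C3 would adjust its bonding with greater ease. The methyl group was expected to give only weak help. The forecaster thought that the amino reactant would itself be stabilised, so that part of the advantage would be used up. The forecaster expected the amino member to have the lower barrier, by a moderate gap.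

Before a barrier can be quoted, its convention has to be known: unless something else is named, an energy here is an electronic energy at B3LYP-D3/TZVP in the gas phase, and a barrier is counted from the reactant as the data set optimised it on its own. The energies are the RGD1 data set's own, at B3LYP-D3/TZVP; the set assigned each saddle point to its reaction with a trained classifier and reports no path followed from any of them at a DFT level; bond orders and charges are ours, at B3LYP-D3(BJ)/def2-SVP on the data set's geometries. On which member lies below the other, the blind forecast that the amino member would have the lower barrier does not hold: the barrier in electronic energy at B3LYP-D3/TZVP in the gas phase (above the reactant as the data set optimised it on its own) for the methyl member, 95.5 kcal/mol, is lower than that for the amino member, 96.6 kcal/mol. As for the size of the gap, the blind forecast of 3.0 kcal/mol for the gap by which the amino member would lie below the other, both barriers taken in electronic energy at B3LYP-D3/TZVP in the gas phase (above the reactant as the data set optimised it on its own), came out 4.1 kcal/mol too large. Set side by side, the barrier in electronic energy at B3LYP-D3/TZVP in the gas phase (above the reactant as the data set optimised it on its own) of the amino member lies 1.1 kcal/mol above that of the methyl member.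

What has to be known next is how each saddle point looks, and for that a definition is needed: bond orders are Wiberg bond orders in the IAO basis and charges are IAO charges, at B3LYP-D3(BJ)/def2-SVP on the data set's geometries. The migrating carbon has two bonds to ask about. For the amino member, at the transition state of the amino member, C9-N7 is less advanced than C9-C2. For the methyl member, at the transition state of the methyl member, C9-N7 is less advanced than C9-C2. On the position between the two sides, the transition state is central in both members. A comparison across the pair finds that the two members are about the same in the share of its change in bond order that C9-N7 has made, the share of its change in bond order that C9-C2 has made and the charge on C9, all at the transition state.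

Where do the two differ, then? The two neighbours of C3 are the atoms to look at. At the carbon that gives up the ethyl group, the charge on C2 at the transition state of the methyl member, -0.19 e, is more positive than that at the transition state of the amino member, -0.22 e. At the nitrogen that receives it, the charge on N7 at the transition state of the methyl member, -0.38 e, is more positive than that at the transition state of the amino member, -0.45 e. The product sides differ as well: the reaction energy in electronic energy at B3LYP-D3/TZVP in the gas phase (between the molecules of the two sides, each as the data set optimised it on its own) for the amino member, 29.8 kcal/mol, is higher than that for the methyl member, 21.5 kcal/mol.

Which charge on the nitrogen goes with the lower barrier here?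

In this pair the lower barrier in electronic energy at B3LYP-D3/TZVP in the gas phase goes with the less negative charge on N7 at the transition state.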